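In the diene `[CH2:7]=[CH:8][C:1](=[CH2:5])Cl` a chlorine sits on C1, between the methylene end C5 and C8, and C8 carries the second methylene end, C7. In the aldehyde `[O:2]=[CH:9]Cc1cccc(F)c1` the carbonyl carbon C9 holds a hydrogen and a methylene group that leads to a fluorinated benzene ring, and its oxygen is O2. The step as drawn is `Cl[C:1]([CH:8]=[CH2:7])=[CH2:5].Fc1cccc(C[CH:9]=[O:2])c1>>Fc1cccc(C[C@H:9]2[CH2:5][C:1](Cl)=[CH:8][CH2:7][O:2]2)c1`.

As drawn, from left to right, this step is a hetero-Diels-Alder reaction of a diene with a heterodienophile.

Which bonds change? C5-C9 and C7-O2 form and close a ring of six atoms. C1-C8 rises to a double bond, while C5-C1 and C8-C7 each drop to a single bond. C9-O2 drops to a single bond, and the chlorine stays on C1.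

How high should the barrier be? The forecaster reasoned that a plain aliphatic aldehyde would pair with the diene only weakly. The forecaster reasoned that nothing would polarize the carbonyl and that no strong donor would help the diene. The step should then be slow, with a barrier above that of a comparable all-carbon case.

And how far should the product lie below the reactants? The forecaster reasoned that two new sigma bonds in place of two pi bonds would release energy. It expected less release than in an all-carbon case, because a carbonyl pi bond should be strong.

Turning to the climb itself, the level is ωB97M-V/def2-TZVP//B3LYP-D3(BJ)/def2-SVP in the gas phase, the energies are given in electronic energy and a barrier is counted from the separated molecules, unless something else is named. The calculation gives a barrier of 23.6 kcal/mol in electronic energy above the separated molecules at ωB97M-V/def2-TZVP//B3LYP-D3(BJ)/def2-SVP in the gas phase. The blind forecast of 27.0 kcal/mol for the barrier in electronic energy above the separated molecules at ωB97M-V/def2-TZVP//B3LYP-D3(BJ)/def2-SVP in the gas phase was 3.4 kcal/mol too high.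

Where else can the count begin? A second starting point is the complex that the two molecules form. That zero yields a barrier of 27.5 kcal/mol in electronic energy above the complex of the two partners at ωB97M-V/def2-TZVP//B3LYP-D3(BJ)/def2-SVP in the gas phase.

How far apart do the two zeros lie? Counted from the complex of the two partners the barrier in electronic energy at B3LYP-D3(BJ)/def2-SVP in the gas phase is 6.9 kcal/mol higher than counted from the separated molecules. One caution: in a basis of this size each partner borrows the other's basis functions once the two are close, which lowers the complex and the transition state by a few kcal/mol against the separated molecules (basis-set superposition).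

What do other methods make of the same structures? The barrier in electronic energy above the separated molecules in the gas phase, always with the saddle point and the minima on both sides as optimised at B3LYP-D3(BJ)/def2-SVP, comes to 17.4 kcal/mol at B3LYP-D3(BJ)/def2-SVP, 22.4 kcal/mol at M06-2X/6-311+G(d,p), 18.6 kcal/mol at PBE0-D3(BJ)/def2-TZVP, 23.0 kcal/mol at ωB97X-D/6-311+G(d,p) and 23.6 kcal/mol at ωB97M-V/def2-TZVP. Each can be set against the method that produced the geometries. Going from B3LYP-D3(BJ)/def2-SVP to PBE0-D3(BJ)/def2-TZVP//B3LYP-D3(BJ)/def2-SVP, in electronic energy in the gas phase, raises the barrier, counted from the separated molecules, by 1.2 kcal/mol. Next, going from B3LYP-D3(BJ)/def2-SVP to M06-2X/6-311+G(d,p)//B3LYP-D3(BJ)/def2-SVP, in electronic energy in the gas phase, raises the barrier, counted from the separated molecules, by 5.0 kcal/mol. The remaining comparison is this: going from B3LYP-D3(BJ)/def2-SVP to ωB97X-D/6-311+G(d,p)//B3LYP-D3(BJ)/def2-SVP, in electronic energy in the gas phase, raises the barrier, counted from the separated molecules, by 5.6 kcal/mol.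

Solvent enters last. For toluene, at B3LYP-D3(BJ)/def2-SVP, in electronic energy, a conductor-like polarizable continuum model of toluene in place of the gas phase raises the barrier, counted from the separated molecules, by 1.1 kcal/mol, and at B3LYP-D3(BJ)/def2-SVP, in electronic energy, the SMD (solvation model based on density) continuum model of toluene in place of the gas phase raises the barrier, counted from the separated molecules, by 1.1 kcal/mol. For acetonitrile, at B3LYP-D3(BJ)/def2-SVP, in electronic energy, a conductor-like polarizable continuum model of acetonitrile in place of the gas phase raises the barrier, counted from the separated molecules, by 2.0 kcal/mol, and at B3LYP-D3(BJ)/def2-SVP, in electronic energy, the SMD (solvation model based on density) continuum model of acetonitrile in place of the gas phase raises the barrier, counted from the separated molecules, by 1.6 kcal/mol.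

Where does the step lead? The path ends with a reaction energy of -25.5 kcal/mol in electronic energy between the minima at the two ends of the path at ωB97M-V/def2-TZVP//B3LYP-D3(BJ)/def2-SVP in the gas phase. The same path shows a reaction energy of -22.6 kcal/mol in electronic energy between the minima at the two ends of the path at B3LYP-D3(BJ)/def2-SVP in the gas phase. The two sides differ by a reaction energy of -29.4 kcal/mol in electronic energy between the separate, relaxed molecules of the two sides at ωB97M-V/def2-TZVP//B3LYP-D3(BJ)/def2-SVP in the gas phase. The blind forecast of -15.0 kcal/mol for the reaction energy in electronic energy between the separate, relaxed molecules of the two sides at ωB97M-V/def2-TZVP//B3LYP-D3(BJ)/def2-SVP in the gas phase was 14.4 kcal/mol too high.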